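What changes, atom by atom, between the two sides of this step, and what can be said of a further step like it?

Start with the groups at the reacting atoms in `C[C:3](=[CH2:1])[C:9](c1cc(F)cc(F)c1)=[N+:6]=[N-:7]>>C[C:3]1=[C:9](c2cc(F)cc(F)c2)[N:6]=[N:7][CH2:1]1`: C1 is a methylene end, its neighbour C3 carries a methyl group, and C9 carries an aryl ring with a fluorine atom at each meta position. As drawn, from left to right, this step is a 1,5-electrocyclisation of a vinyldiazo compound to a 3H-pyrazole.

On the left stands an open chain. C1 is doubly bonded to C3, C3 is singly bonded to C9, and C9 is the carbon of the diazo group, doubly bonded to N6, which is doubly bonded in turn to N7 at the end of the chain. N6 bears a formal positive charge and N7 a formal negative one. On the right stands a five-membered ring of C1, C3, C9, N6 and N7, with no formal charges. C1-N7 forms between the methylene end and the terminal nitrogen, and it closes the ring. No atom loses a partner in the drawing. C3-C9 rises to a double bond, with the methyl group and the aryl ring on its two carbons. C1-C3 drops to a single bond, and C1 becomes a ring methylene group between N7 and C3. The carbon-nitrogen link at C9 is drawn single on the right.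

The two levels differ in how the energy is computed, not in the structures: the geometries are those of B3LYP-D3(BJ)/def2-SVP; by reaction energy is meant the difference between the reactant and the product, each at its lowest located minimum; the energies are electronic, in the gas phase. For this step the calculation gives a reaction energy of -10.8 kcal/mol at B3LYP-D3(BJ)/def2-SVP and of -16.3 kcal/mol at ωB97M-V/def2-TZVP; that is a shift of -5.5 kcal/mol. Within the class, over 97 counted steps, the shift has its median at -6.7 kcal/mol; -7.8 kcal/mol to -5.7 kcal/mol holds eight of ten; among those counted, this step lies over that span. As to a further step of the class, take 6.7 kcal/mol off its reaction energy at B3LYP-D3(BJ)/def2-SVP to estimate the one at ωB97M-V/def2-TZVP, give or take 1.1 kcal/mol, that span's farthest reach from its median; the margin is on the shift between the two levels alone, not on how accurate either level is. On this step: -10.8 kcal/mol less 6.7 kcal/mol gives -17.5 kcal/mol; at ωB97M-V/def2-TZVP the calculation gives -16.3 kcal/mol; the difference, 1.2 kcal/mol, is outside the margin.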